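Notes to self, starting from the drawing. `C=C[C:3](C(=O)OC)=[N+:1]=[N-:9]` has a single carbon, C3, at the centre of the action: it bears a vinyl group, the ester group and the nitrogen chain, with N1 bonded to C3 and N9 at the free end. As drawn, N1 carries the formal plus charge and N9 the formal minus charge. The partner is `FC(F)[C:2]#[CH:7]`, a terminal alkyne. Its carbon C2 bears the difluoromethyl group, and its carbon C7 bears a hydrogen and nothing else. The two ends of the triple bond are different, and the two ends of the other molecule that have to bond to them, C3 and N9, are different as well. That leaves two ways of joining them.

Way one: `C=C[C:3](C(=O)OC)=[N+:1]=[N-:9].FC(F)[C:2]#[CH:7]>>C=C[C@:3]1(C(=O)OC)[N:1]=[N:9][C:2](C(F)F)=[CH:7]1`. Here C3-C7 forms and N9-C2 forms. The carbon with the difluoromethyl group ends up bonded to nitrogen, which gives this fork its name, the substituted carbon at nitrogen path.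

Way two: `C=C[C:3](C(=O)OC)=[N+:1]=[N-:9].FC(F)[C:2]#[CH:7]>>C=C[C@:3]1(C(=O)OC)[N:1]=[N:9][CH:7]=[C:2]1C(F)F`. Here C3-C2 forms and N9-C7 forms. The same carbon ends up bonded to C3, the substituted carbon at carbon path.

Both products contain a five-membered ring of C3, N1, N9, C2 and C7. In both, C3-N1 drops to a single bond, and the triple bond between C2 and C7 is a double bond in the ring. The products differ in one place: the difluoromethyl group sits next to N9 in one and next to C3 in the other.

Open questions for the fork. How far has each new bond come at each transition state? How high is each barrier from the shared starting point? Is there a gap between the two paths, and does it name one of them?

Both transition states have the reacting atoms in a ring of five atoms. Both are s-trans: the non-reacting carbonyl group on C3 has its oxygen on the side of its bond to C3 away from the double bond C3-N1.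

Now the new bonds. By bond order is meant the Wiberg bond order in the IAO basis, at B3LYP-D3(BJ)/def2-SVP. Taking way one, C3-C7 has made 31% of its change in bond order at the transition state of the substituted carbon at nitrogen path. Its partner bond comes next: N9-C2 has made 27% of its change in bond order. Turning to way two, the bonds to ask about are C3-C2 and N9-C7: C3-C2 has made 27% of its change in bond order at the transition state of the substituted carbon at carbon path. For the second bond of that pair, N9-C7 has made 31% of its change in bond order.

On to the energies. The setting, unless another is named: electronic energy, ωB97M-V/def2-TZVP//B3LYP-D3(BJ)/def2-SVP, the gas phase, with a barrier measured from the separated molecules. How high are the two saddle points, then? The barrier in electronic energy above the separated molecules at ωB97M-V/def2-TZVP//B3LYP-D3(BJ)/def2-SVP in the gas phase on the substituted carbon at carbon path, 17.6 kcal/mol, and that on the substituted carbon at nitrogen path, 16.9 kcal/mol, are about the same. Stated as a gap, the barrier in electronic energy above the separated molecules at ωB97M-V/def2-TZVP//B3LYP-D3(BJ)/def2-SVP in the gas phase of the substituted carbon at nitrogen path and that of the substituted carbon at carbon path lie 0.7 kcal/mol apart, which counts as about the same. Does that gap name a path? The substituted carbon at nitrogen path and the substituted carbon at carbon path lie too close to name a winner.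

What about the transition states themselves? Is one new bond of way two out in front of the other? At the transition state of the substituted carbon at carbon path, N9-C7 and C3-C2 are about equally far along. Where do the saddle points stand between the two ends of each path? The transition state is early in both paths. Set side by side, the two paths are about the same in the mean share of their change in bond order that the two forming bonds have made and the synchronicity, all at the transition state.

Next, the two ring products, each measured against the separated starting molecules. The reaction energy in electronic energy between the separate, relaxed molecules of the two sides at ωB97M-V/def2-TZVP//B3LYP-D3(BJ)/def2-SVP in the gas phase on the substituted carbon at carbon path, -45.8 kcal/mol, and that on the substituted carbon at nitrogen path, -45.6 kcal/mol, are about the same.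

A last look at the two barriers: the barrier in electronic energy above the separated molecules at B3LYP-D3(BJ)/def2-SVP in the gas phase on the substituted carbon at carbon path, 12.4 kcal/mol, and that on the substituted carbon at nitrogen path, 13.4 kcal/mol, are about the same.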